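How high is the barrier of the step `C=CC[N+:5](=[CH2:7])[O-:3].C1C[CH:1]=[CH:9]1>>C=CC[N:5]1[CH2:7][C@@H:9]2CC[C@@H:1]2[O:3]1`, and what does the quoted number depend on? N5 carries an allyl group and a double bond to C7, a methylene end with hydrogens as its two other substituents. O3 sits on N5, with a negative formal charge on O3 and a positive one on N5. C1 and C9 are the two alkene carbons of a four-membered ring, and each carries one hydrogen and one ring methylene. Two bonds form, C7-C9 and O3-C1. C7-N5 drops to a single bond, and C9-C1 drops to a single bond. The product holds a five-membered ring fused onto the four-membered ring.

The step drawn here, read from left to right, is a 1,3-dipolar cycloaddition of a nitrone to an alkene.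

The forecaster judged the allyl group a spectator. It reasoned that the dipole should behave like a plain, reactive one. The forecaster expected the double bond of the four-membered ring to be more reactive than that of an ordinary disubstituted alkene. The forecaster expected a barrier below that of the same kind of dipole adding to such an alkene. The forecaster reasoned that two new sigma bonds in place of two pi bonds would make the step strongly exothermic. It expected the change of C1 and C9 to tetrahedral carbons to add a further gain.

The level is ωB97M-V/def2-TZVP//B3LYP-D3(BJ)/def2-SVP in the gas phase, the energies are given in electronic energy and a barrier is counted from the separated molecules, unless something else is named. For the step as drawn, the calculation arrives at a barrier that comes to 10.2 kcal/mol in electronic energy above the separated molecules at ωB97M-V/def2-TZVP//B3LYP-D3(BJ)/def2-SVP in the gas phase. The blind forecast of 13.0 kcal/mol for the barrier in electronic energy above the separated molecules at ωB97M-V/def2-TZVP//B3LYP-D3(BJ)/def2-SVP in the gas phase lies 2.8 kcal/mol over the calculated value.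

The same number can now be followed across levels of theory. Level after level on the same structures (the saddle point and the minima on both sides, from B3LYP-D3(BJ)/def2-SVP), the barrier in electronic energy above the separated molecules in the gas phase reads 5.1 kcal/mol at B3LYP-D3(BJ)/def2-SVP, 3.8 kcal/mol at PBE0-D3(BJ)/def2-SVP, 7.8 kcal/mol at PBE0-D3(BJ)/def2-TZVP, 10.1 kcal/mol at ωB97X-D/6-311+G(d,p) and 10.2 kcal/mol at ωB97M-V/def2-TZVP. Set against the geometry's own level, in electronic energy in the gas phase, the change from B3LYP-D3(BJ)/def2-SVP to PBE0-D3(BJ)/def2-SVP//B3LYP-D3(BJ)/def2-SVP lowers the barrier, counted from the separated molecules, by 1.3 kcal/mol. On that same reference, in electronic energy in the gas phase, the change from B3LYP-D3(BJ)/def2-SVP to PBE0-D3(BJ)/def2-TZVP//B3LYP-D3(BJ)/def2-SVP raises the barrier, counted from the separated molecules, by 2.7 kcal/mol. The third comparison is this one: in electronic energy in the gas phase, the change from B3LYP-D3(BJ)/def2-SVP to ωB97X-D/6-311+G(d,p)//B3LYP-D3(BJ)/def2-SVP raises the barrier, counted from the separated molecules, by 5.0 kcal/mol.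

The medium is the last thing varied. Going from the gas phase to a conductor-like polarizable continuum model of toluene at B3LYP-D3(BJ)/def2-SVP, in electronic energy, raises the barrier, counted from the separated molecules, by 1.4 kcal/mol. With the second model of that solvent, going from the gas phase to the SMD (solvation model based on density) continuum model of toluene at B3LYP-D3(BJ)/def2-SVP, in electronic energy, raises the barrier, counted from the separated molecules, by 1.7 kcal/mol. Turning to the other solvent, going from the gas phase to a conductor-like polarizable continuum model of acetonitrile at B3LYP-D3(BJ)/def2-SVP, in electronic energy, raises the barrier, counted from the separated molecules, by 2.5 kcal/mol. With its second model, going from the gas phase to the SMD (solvation model based on density) continuum model of acetonitrile at B3LYP-D3(BJ)/def2-SVP, in electronic energy, raises the barrier, counted from the separated molecules, by 2.4 kcal/mol.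

What remains is where the step leads. The step has a reaction energy that comes to -32.5 kcal/mol in electronic energy between the minima at the two ends of the path at B3LYP-D3(BJ)/def2-SVP in the gas phase. It also has a reaction energy that comes to -37.7 kcal/mol in electronic energy between the minima at the two ends of the path at ωB97M-V/def2-TZVP//B3LYP-D3(BJ)/def2-SVP in the gas phase. The calculation adds a reaction energy that comes to -44.4 kcal/mol in electronic energy between the separate, relaxed molecules of the two sides at ωB97M-V/def2-TZVP//B3LYP-D3(BJ)/def2-SVP in the gas phase. The blind forecast of -38.0 kcal/mol for the reaction energy in electronic energy between the separate, relaxed molecules of the two sides at ωB97M-V/def2-TZVP//B3LYP-D3(BJ)/def2-SVP in the gas phase lies 6.4 kcal/mol over the calculated value.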